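`C/[N:1]=[N+:9](\C)[N-:4]c1ccc(F)cc1.C[C:5]#[CH:6]`

Let us begin with the one thing we change on the board: the group on C5 of the alkyne. In the methyl member the alkyne is `C#CC`, in the trifluoromethyl member it is `C#CC(F)(F)F`, and the partner in both is `C/N=[N+](\C)[N-]c1ccc(F)cc1`. We write the methyl reaction out in full, with its labels: `C/[N:1]=[N+:9](\C)[N-:4]c1ccc(F)cc1.C[C:5]#[CH:6]>>C[N:1]1[N:9](C)[N:4](c2ccc(F)cc2)[CH:6]=[C:5]1C`.

Now we read the drawing. The three nitrogens form a chain, N1, N9, N4, with the formal positive charge on N9 and the formal negative charge on N4. N1 and N9 each carry a methyl group, and N4 carries the fluorophenyl ring. On the alkyne, C5 carries the group we vary, and C6 carries hydrogen. Two bonds form, N1-C5 and N4-C6, while N1-N9 drops to a single bond and C5-C6 drops to a double bond. The drawn product has a ring of five atoms. So the group we vary sits directly on an atom that gains a bond, and it is next to C6, the atom that gains the other one.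

That leaves us with three questions. How high is the barrier with each group? What happens at the transition state to the new bond at C5, and to the new bond at C6? Where does each reaction end?

Let us settle the energy convention. What follows is electronic energy at ωB97M-V/def2-TZVP on geometries from B3LYP-D3(BJ)/def2-SVP in the gas phase wherever nothing else is named, with each barrier counted from the separated molecules. For the barriers, the calculation tells us that going from the trifluoromethyl member to the methyl member raises the barrier in electronic energy above the separated molecules at ωB97M-V/def2-TZVP//B3LYP-D3(BJ)/def2-SVP in the gas phase by 7.6 kcal/mol, from 10.9 kcal/mol to 18.5 kcal/mol.

Next we sketch each transition state, bond by bond. By bond order is meant the Wiberg bond order in the IAO basis, at B3LYP-D3(BJ)/def2-SVP. Looking along the path, the transition state is early in both members.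

We start at C5, where the group stands, with N1-C5 in the methyl member, and we take N4-C6 beside it. In the optimised structure, N1-C5 at the transition state of the methyl member, 2.11 Å, is shorter than N4-C6, 2.16 Å. Which of the two new bonds has come further in that member? N1-C5 and N4-C6 are about equally far along at the transition state of the methyl member.

Now we put the trifluoromethyl group on C5 and read both bonds again. N4-C6 at the transition state of the trifluoromethyl member, 2.14 Å, is longer than N1-C5, 2.10 Å. And which new bond has come further there? N1-C5 and N4-C6 are about equally far along at the transition state of the trifluoromethyl member.

With both sketches on the board, we set them side by side: the two members are about the same in the N1-C5 distance, the N4-C6 distance, the mean share of their change in bond order that the two forming bonds have made and the synchronicity, all at the transition state.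

We turn to the right-hand side of the arrow, the closed ring in each member, and ask what energy separates it from the starting pair. In the calculation, the reaction energy in electronic energy between the separate, relaxed molecules of the two sides at ωB97M-V/def2-TZVP//B3LYP-D3(BJ)/def2-SVP in the gas phase for the methyl member, -55.9 kcal/mol, is higher than that for the trifluoromethyl member, -62.7 kcal/mol.

A last pair of barriers goes on the board, for all of us to read beside the first pair. The barrier in electronic energy above the separated molecules at B3LYP-D3(BJ)/def2-SVP in the gas phase for the methyl member, 15.1 kcal/mol, is higher than that for the trifluoromethyl member, 7.1 kcal/mol.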